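`C[N+:1](C)([C@@H:3](C1CC1)[CH:6]=[CH2:4])[O-:8]`

Let us start with what sits around the reacting atoms. N1 carries two methyl groups, a formal positive charge and the oxygen O8, which bears a formal negative charge. C3 is bonded to N1 and carries a cyclopropyl ring. Next to C3 stands C6, double-bonded to the terminal carbon C4. We write the step on the board as `C[N+:1](C)([C@@H:3](C1CC1)[CH:6]=[CH2:4])[O-:8]>>C[N:1](C)[O:8][CH2:4]/[CH:6]=[CH:3]\C1CC1`.

The step drawn here, read from left to right, is a [2,3]-Meisenheimer rearrangement of an allylic amine oxide.

Reading across the arrow, we see that C4-O8 forms and C3-N1 breaks. C6-C3 rises to a double bond, and C4-C6 drops to a single bond.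

How high should the climb be? The forecaster reasoned that the full negative charge on O8 should make that oxygen strongly nucleophilic. The forecaster expected the neighbouring positive nitrogen to weaken C3-N1. The cyclopropyl group should help carry partial positive character at C3 and trim the barrier a little. The forecaster argued that eclipsing between that ring and the methyl groups on N1 should add a little on this path to the cis alkene.

And the energy of the whole step? The forecaster reasoned that losing the charge separation should be strongly favourable. The forecaster mistakenly judged that a weak dative nitrogen-oxygen bond and a carbon-nitrogen bond would be traded for a carbon-oxygen bond, when in fact the nitrogen-oxygen bond stays in the product as an ordinary single bond. The shift of the alkene to an internal position should gain conjugation with the cyclopropyl group, and the cis geometry was thought to offset part of that.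

Now we need numbers. Energies are given in electronic energy at ωB97M-V/def2-TZVP//B3LYP-D3(BJ)/def2-SVP in the gas phase and a barrier is counted from the reactant at its lowest located minimum, unless something else is named.

The saddle point stands at a barrier of 24.9 kcal/mol at ωB97M-V/def2-TZVP//B3LYP-D3(BJ)/def2-SVP in the gas phase, in electronic energy, above the reactant at its lowest located minimum.

The blind forecast of 22.0 kcal/mol for the barrier in electronic energy above the reactant at its lowest located minimum at ωB97M-V/def2-TZVP//B3LYP-D3(BJ)/def2-SVP in the gas phase was 2.9 kcal/mol too low.

Next we keep the structures as they are and change only the method. With the saddle point and the minima on both sides kept as optimised at B3LYP-D3(BJ)/def2-SVP, the barrier in electronic energy above the reactant at its lowest located minimum in the gas phase comes to 13.3 kcal/mol at B3LYP-D3(BJ)/def2-SVP, 15.4 kcal/mol at B3LYP/6-31G(d), 18.9 kcal/mol at PBE0-D3(BJ)/def2-TZVP, 22.7 kcal/mol at ωB97X-D/6-311+G(d,p) and 24.9 kcal/mol at ωB97M-V/def2-TZVP.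

Let us take the shifts one at a time. In electronic energy in the gas phase, the change from B3LYP-D3(BJ)/def2-SVP to B3LYP/6-31G(d)//B3LYP-D3(BJ)/def2-SVP raises the barrier, counted from the reactant at its lowest located minimum, by 2.1 kcal/mol. The next entry on the board is this: in electronic energy in the gas phase, the change from B3LYP-D3(BJ)/def2-SVP to PBE0-D3(BJ)/def2-TZVP//B3LYP-D3(BJ)/def2-SVP raises the barrier, counted from the reactant at its lowest located minimum, by 5.6 kcal/mol. We add one more line: in electronic energy in the gas phase, the change from B3LYP-D3(BJ)/def2-SVP to ωB97X-D/6-311+G(d,p)//B3LYP-D3(BJ)/def2-SVP raises the barrier, counted from the reactant at its lowest located minimum, by 9.4 kcal/mol.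

Last come two solvents, each in two continuum models. We begin with the first: going from the gas phase to a conductor-like polarizable continuum model of acetonitrile at B3LYP-D3(BJ)/def2-SVP, in electronic energy, raises the barrier, counted from the reactant at its lowest located minimum, by 4.2 kcal/mol. With its second model, going from the gas phase to the SMD (solvation model based on density) continuum model of acetonitrile at B3LYP-D3(BJ)/def2-SVP, in electronic energy, raises the barrier, counted from the reactant at its lowest located minimum, by 2.8 kcal/mol. For the other solvent, going from the gas phase to a conductor-like polarizable continuum model of toluene at B3LYP-D3(BJ)/def2-SVP, in electronic energy, raises the barrier, counted from the reactant at its lowest located minimum, by 2.2 kcal/mol. Its second model completes the set: going from the gas phase to the SMD (solvation model based on density) continuum model of toluene at B3LYP-D3(BJ)/def2-SVP, in electronic energy, moves the barrier, counted from the reactant at its lowest located minimum, by 0.9 kcal/mol: the two values count as about the same.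

Where does the step lead?

The path ends with a reaction energy of -15.3 kcal/mol at ωB97M-V/def2-TZVP//B3LYP-D3(BJ)/def2-SVP in the gas phase, in electronic energy, between the minima at the two ends of the path.

The same path shows a reaction energy of -19.2 kcal/mol at B3LYP-D3(BJ)/def2-SVP in the gas phase, in electronic energy, between the minima at the two ends of the path.

The step also has a reaction energy of -12.0 kcal/mol at ωB97M-V/def2-TZVP//B3LYP-D3(BJ)/def2-SVP in the gas phase, in electronic energy, between the reactant and the product, each at its lowest located minimum.

The blind forecast of -30.0 kcal/mol for the reaction energy in electronic energy between the reactant and the product, each at its lowest located minimum at ωB97M-V/def2-TZVP//B3LYP-D3(BJ)/def2-SVP in the gas phase was 18.0 kcal/mol too low.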